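Exam question: follow the step below from reactant to product, then state where its transition state lies and how high its barrier is.

The reactant `C[C@@:3]1([N+](=O)[O-])[CH2:4][CH:6]=[N:7]1` carries a methyl group and a nitro group on C3, so C3 has no hydrogen. Next to C3 in the ring stand C4, a methylene carbon, and N7, a nitrogen with no hydrogen. C4 is joined on its other side to C6, which carries one hydrogen and is drawn with a double bond to N7. The drawn ring has four members, three carbons and one nitrogen, and it holds the only double bond outside the nitro group. The product `C/[C:3]([N+](=O)[O-])=[N:7]/[CH:6]=[CH2:4]` has no ring. It is an open chain that runs from the methylene end C4 through C6 and N7 to C3, and C3 still bears the methyl group and the nitro group. Comparing the two drawings, C4-C3 breaks. C4-C6 rises to a double bond, N7-C3 rises to a double bond, and C6-N7 drops to a single bond.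

As drawn, from left to right, this step is a four-electron ring opening of a 1-azetine.

Bond orders are Wiberg bond orders in the IAO basis. The drawings leave open where the transition state lies and how high the barrier stands, and they leave open how far the bonds have changed at that point. What follows is electronic energy at B3LYP-D3(BJ)/def2-SVP in the gas phase, with each barrier counted from the minimum at the reactant end of the path, wherever nothing else is named. The path has a single stage.

The bond to look at is C4-C3. 23% into the stretch of the path in which the bonds change, the electronic energy at B3LYP-D3(BJ)/def2-SVP in the gas phase stands at 23.8 kcal/mol above the minimum at the reactant end of the path; C4-C3 is 1.91 Å long (bond order 0.80).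

Where does the transition state lie? The transition state is reached at 49% of the stretch of the path in which the bonds change. How far has the bond change come there? Judged by how far the bond change has come at the transition state, 50% (under 40% early, over 60% late), the transition state is central; the per cent of the stretch says where it lies on the way, which is another measure. At what point of the stretch is C4-C3 half changed? C4-C3 is half changed at 49% of the stretch of the path in which the bonds change.

How high is the barrier? The computed climb comes out as a 32.4 kcal/mol barrier at B3LYP-D3(BJ)/def2-SVP in the gas phase, in electronic energy, above the minimum at the reactant end of the path. Beside it stands a 36.8 kcal/mol barrier at ωB97M-V/def2-TZVP//B3LYP-D3(BJ)/def2-SVP in the gas phase, in electronic energy, above the minimum at the reactant end of the path.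

The bond to look at next is C4-C3 again. 98% into the stretch of the path in which the bonds change, the electronic energy at B3LYP-D3(BJ)/def2-SVP in the gas phase stands at 15.4 kcal/mol above the minimum at the reactant end of the path; C4-C3 is 2.54 Å long (bond order 0.11). In the calculation, the point at 98% of that stretch is not the path's end: its energy stands 21.3 kcal/mol above the minimum at the product end of the path. Over the whole step the calculation gives a reaction energy of -5.9 kcal/mol at B3LYP-D3(BJ)/def2-SVP in the gas phase, in electronic energy, between the minima at the two ends of the path.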